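`CC(C)/[CH:7]=[S+:3]/[O-:5].C[C:9](C1CC1)=[CH2:4]>>CC(C)[C@@H:7]1[S:3][O:5][C@:9](C)(C2CC2)[CH2:4]1`

`CC(C)/[CH:7]=[S+:3]/[O-:5].C[C:9](C(F)(F)F)=[CH2:4]>>CC(C)[C@@H:7]1[S:3][O:5][C@:9](C)(C(F)(F)F)[CH2:4]1`

The two reactions drawn here belong to one class: read from left to right, each is a 1,3-dipolar cycloaddition of a sulfine (a thiocarbonyl oxide) to an alkene.

The single change between the two structures stands on C9: the cyclopropyl member has a cyclopropyl group there, a three-membered carbon ring, and the trifluoromethyl member has a trifluoromethyl group, a carbon bearing three fluorines. C9 gains a bond in the reaction, and the changed group sits directly on it. Everything else is common to the two members. The sulfine carries an isopropyl group and a hydrogen on C7, which is drawn double-bonded to a positively charged S3, and S3 bears O5 with a negative formal charge. In the alkene, C4 is the terminal methylene end, and C9, the other alkene carbon, holds a methyl group besides the changed group. In both reactions, two bonds form: C7-C4 and O5-C9. C7-S3 drops to a single bond, as does C4-C9. No bond breaks outright. No formal charge remains on S3 or O5 in the products. Each product is a saturated five-membered ring running through C7, S3, O5, C9 and C4. The isopropyl group stays on C7, and C9 ends as a ring carbon bearing the methyl group, the changed group, O5 and C4.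

Electronic energy and the gas phase apply to every barrier here; at 1.0 kcal/mol or less a gap counts as too close to call; both levels use one set of geometries, optimised at B3LYP-D3(BJ)/def2-SVP; both members' barriers are counted from the separated molecules.

The cyclopropyl member comes to a barrier of 15.9 kcal/mol at M06-2X/def2-TZVP, the trifluoromethyl member to one of 18.1 kcal/mol; the gap is 2.2 kcal/mol, and the lower barrier is the cyclopropyl member's.

The barriers at ωB97M-V/def2-TZVP are 16.3 kcal/mol for the cyclopropyl member and 18.2 kcal/mol for the trifluoromethyl member: the two lie 1.9 kcal/mol apart, and the cyclopropyl member has the lower barrier.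

Set against M06-2X/def2-TZVP, ωB97M-V/def2-TZVP moves the cyclopropyl member's barrier by +0.4 kcal/mol and the trifluoromethyl member's by +0.1 kcal/mol; taken as the trifluoromethyl member's barrier less the cyclopropyl member's, the gap is +2.2 kcal/mol at M06-2X/def2-TZVP and +1.9 kcal/mol at ωB97M-V/def2-TZVP, a move of 0.3 kcal/mol.

With 481 pairs of 378 reactions of this class counted, 0.3 kcal/mol is the median size of a barrier's move and 0.2 kcal/mol that of a gap's; eight of ten gaps move by 0.4 kcal/mol or less; the order that is called at M06-2X/def2-TZVP, in 337 pairs, stands at ωB97M-V/def2-TZVP in 320, is turned round in none and is too close to call in 17; this pair is among those counted.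

If a further pair of this class is in question, carry the gap over from M06-2X/def2-TZVP to ωB97M-V/def2-TZVP unchanged and allow 0.4 kcal/mol, which covers eight cases of ten; a single barrier moves further, though by less than twice as much: 0.3 kcal/mol in the median against 0.2 kcal/mol; the 0.4 kcal/mol comes from the spread of the gaps' moves and says nothing of the error of either level.

Here the gap moves by 0.3 kcal/mol, which is within the allowance of 0.4 kcal/mol; and the order stands: the lower barrier is the cyclopropyl member's at M06-2X/def2-TZVP and at ωB97M-V/def2-TZVP.

How often such an estimate holds was counted on some computed cases of the class; for further cases it may hold less often.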